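Let's begin with what you can read off the board. Look at `[CH2:6]=[N+:3]=[N-:5]`. C6 is a methylene end bound to the central nitrogen N3, and N5 is the terminal nitrogen. Now look at `CCOC(=O)[C:8]1=[CH:9]CCCC1`. The double bond of the six-membered ring joins C8 and C9. C8 carries the ester group, an ethoxycarbonyl group, and has no hydrogen. C9 carries one hydrogen and continues into the ring.

So which bonds can form? Each end of the three-atom chain must find one carbon of the double bond, and there are two ways to pair them. On the ethoxycarbonyl-bearing carbon at nitrogen path, C6-C9 forms and N5-C8 forms: `[CH2:6]=[N+:3]=[N-:5].CCOC(=O)[C:8]1=[CH:9]CCCC1>>CCOC(=O)[C@:8]12CCCC[C@H:9]1[CH2:6][N:3]=[N:5]2`. On the ethoxycarbonyl-bearing carbon at carbon path, C6-C8 forms and N5-C9 forms: `[CH2:6]=[N+:3]=[N-:5].CCOC(=O)[C:8]1=[CH:9]CCCC1>>CCOC(=O)[C@@:8]12CCCC[C@@H:9]1[N:5]=[N:3][CH2:6]2`. Either way C8-C9 drops to a single bond, and so does N3-C6. On both paths the reacting atoms form a ring of five atoms at the transition state.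

Which pairing would you pick from the structures alone? The forecaster reasoned that the dipole would be electron-rich, with its highest filled orbital largest on C6. It reasoned that N5 would be the weaker nucleophilic end. The forecaster thought that the empty orbital of the alkene would be concentrated on C9, remote from the ester group. The forecaster argued that C6 should then bond to C9 and that N5 should bond to C8. The forecaster judged that the rival pairing would be mismatched at both ends. It reasoned that negative charge building at C8 would be stabilised by the adjacent carbonyl, and that charge at C9 would have no such support. The forecaster expected that the ethoxycarbonyl-bearing carbon at nitrogen path would have the lower barrier, and it guessed a size for the gap.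

What follows is electronic energy at ωB97M-V/def2-TZVP on geometries from B3LYP-D3(BJ)/def2-SVP in the gas phase, with each barrier counted from the separated molecules, wherever nothing else is named. The blind forecast that the ethoxycarbonyl-bearing carbon at nitrogen path would have the lower barrier holds: the barrier in electronic energy above the separated molecules at ωB97M-V/def2-TZVP//B3LYP-D3(BJ)/def2-SVP in the gas phase on the ethoxycarbonyl-bearing carbon at nitrogen path, 13.8 kcal/mol, is lower than that on the ethoxycarbonyl-bearing carbon at carbon path, 17.4 kcal/mol. On the size of the gap, the blind forecast of 4.0 kcal/mol for the gap by which the ethoxycarbonyl-bearing carbon at nitrogen path would lie below the other, both barriers taken in electronic energy above the separated molecules at ωB97M-V/def2-TZVP//B3LYP-D3(BJ)/def2-SVP in the gas phase, came out 0.4 kcal/mol too large, which counts as a hit.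

Now follow each path up to its transition state. By bond order is meant the Wiberg bond order in the IAO basis, at B3LYP-D3(BJ)/def2-SVP. Stop at the saddle point of the pair C6-C9 and N5-C8. C6-C9 has made 43% of its change in bond order at the transition state of the ethoxycarbonyl-bearing carbon at nitrogen path, and N5-C8 has made 23% of its change in bond order. Then take the rival pair, C6-C8 and N5-C9. C6-C8 has made 35% of its change in bond order at the transition state of the ethoxycarbonyl-bearing carbon at carbon path, and N5-C9 has made 38% of its change in bond order.

Where does the fork stand now? The ethoxycarbonyl-bearing carbon at nitrogen path is favoured over the ethoxycarbonyl-bearing carbon at carbon path, of the paths computed, and the barrier in electronic energy above the separated molecules at ωB97M-V/def2-TZVP//B3LYP-D3(BJ)/def2-SVP in the gas phase of the ethoxycarbonyl-bearing carbon at nitrogen path lies 3.6 kcal/mol below that of the ethoxycarbonyl-bearing carbon at carbon path.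

What sets the two transition states apart? Ask, to begin with, how far each one has come. The transition state is early in both paths, and the mean share of their change in bond order that the two forming bonds have made at the transition state of the ethoxycarbonyl-bearing carbon at carbon path, 37%, and that at the transition state of the ethoxycarbonyl-bearing carbon at nitrogen path, 33%, are about the same. How evenly do the two forming bonds share the work? The synchronicity at the transition state of the ethoxycarbonyl-bearing carbon at nitrogen path, 0.70, is smaller than that at the transition state of the ethoxycarbonyl-bearing carbon at carbon path, 0.96. And which bond stands in front on each path? C6-C9 is further along than N5-C8 at the transition state of the ethoxycarbonyl-bearing carbon at nitrogen path, while at the transition state of the ethoxycarbonyl-bearing carbon at carbon path, N5-C9 and C6-C8 are about equally far along.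

What about the two products, each with a new five-membered ring fused to the six-membered one? The reaction energy in electronic energy between the separate, relaxed molecules of the two sides at ωB97M-V/def2-TZVP//B3LYP-D3(BJ)/def2-SVP in the gas phase on the ethoxycarbonyl-bearing carbon at carbon path, -36.7 kcal/mol, is lower than that on the ethoxycarbonyl-bearing carbon at nitrogen path, -34.2 kcal/mol. One last pair of barriers is for you to set beside those above. The barrier in electronic energy above the separated molecules at B3LYP-D3(BJ)/def2-SVP in the gas phase on the ethoxycarbonyl-bearing carbon at carbon path, 14.1 kcal/mol, is higher than that on the ethoxycarbonyl-bearing carbon at nitrogen path, 9.9 kcal/mol.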